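Two reactants, one product, one leaving ion, and this is all the forecaster saw: `Nc1c(cc(-c2ccc3c(scn3)c2)cn1)-c1cc([c:6]([O-:4])c(c1)F)F.c1cc(F)ccc1[CH2:7][Br:3]>>c1c(F)[c:6]([O:4][CH2:7]c2ccc(F)cc2)c(F)cc1-c1cc(cnc1N)-c1cc2scnc2cc1.[Br-:3]`. To the forecaster this should be one bimolecular step, with O4 attacking C7 from the side opposite bromine. It reasoned that the two fluorines flanking the oxygen would make the nucleophile weaker. It thought the biaryl system would spread the charge further and raise the barrier somewhat. The forecaster expected the benzylic ring to stabilise the transition state and lower the barrier. It judged bromide a good leaving group. A strong new carbon-oxygen bond should make the step clearly exothermic, in the forecaster's view. A bare anion should react easily, the forecaster argued, but the weakened nucleophile would hold the barrier up. It reasoned that the exothermicity should pull the transition state somewhat early. It thought the weak nucleophile would push it back toward a balanced position. The forecaster concluded with one figure for the barrier and one length for each of the two bonds.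

Now I fix the drawing. In kind, the step is a displacement of halide from an alkyl halide by an aryloxide. O4-C7 forms. C7-Br3 breaks. Br3 ends up as the bromide ion.

I need numbers now. Both geometries and energies come from OrbMol v2 (a neural network potential). Values are gas-phase electronic energy, measured from the complex of both partners, unless said otherwise.

I ask the height. The calculation yields a 13.0 kcal/mol barrier, and the blind forecast of 13.0 kcal/mol for the barrier proved right to the printed digit. The path began from a single starting conformer.

I commit to that and move to the bonds. Bond orders (Wiberg) and charges are those of GFN2-xTB. I take the two drawn changes as a pair. The saddle point shows O4-C7 with a bond order of 0.27 at the transition state and C7-Br3 with a bond order of 0.49. One more bond belongs in this picture, the one joining O4 to its ring. Here I note C6-O4 with a bond order of 1.34.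

Now the charge on each partner. The substrate has given up charge at the saddle point, and the fluorobenzyl bromide has taken up charge at the saddle point.

Lengths remain, and I go bond by bond. I begin with the bond that breaks. The reactant side gives C7-Br3 measuring 1.99 Å at the start of the path. Next comes a C7-Br3 distance of 2.48 Å in the transition structure, and the forecast of 2.33 Å for C7-Br3 came out 0.15 Å too short.

That leaves the bond that forms. The product has an O4-C7 separation of 1.45 Å in the path's last minimum. In the optimised saddle point I find O4-C7 at 2.08 Å at the transition state, and the forecast of 2.02 Å for O4-C7 ended up 0.06 Å too short. The potential stands in for ωB97M-V/def2-TZVPD.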